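`CC[C@@H:4](Cc1ccccc1)[C:7](=O)[CH:5]=[N+:9]=[N-:6]>>CC[C@@H:4](Cc1ccccc1)[CH:5]=[C:7]=O.[N:9]#[N:6]`

`CC[C@@H:4](C(F)(F)F)[C:7](=O)[CH:5]=[N+:9]=[N-:6]>>CC[C@@H:4](C(F)(F)F)[CH:5]=[C:7]=O.[N:9]#[N:6]`

The pair shown is made of two reactions of a single class: from left to right as drawn, a Wolff rearrangement each time.

The benzyl member and the trifluoromethyl member share one reacting chain of atoms. On the left-hand side of each stands a single molecule, a diazo ketone, with the diazo group on C5 and the carbonyl carbon C7 between C5 and C4. The right-hand side of each holds two molecules: a ketene and molecular nitrogen, which consists of N9 and N6. The changes in bonding are the same in both reactions. The right-hand side has the new bond C4-C5, which the left-hand side lacks. C4-C7 and C5-N9 are gone from the right-hand side. C7-C5, a single bond on the left-hand side, rises to a double bond, and N9-N6, drawn double on the left-hand side, is drawn triple on the right-hand side. The one group that is changed stands on C4: a benzyl group in the benzyl member, a trifluoromethyl group in the trifluoromethyl member. On both sides it is attached directly to C4, an atom whose bonds change. On the left-hand side the group is next to C7, with C5 and N9 further off; on the right-hand side it is next to C5, with C7 further off.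

Neither the kind of energy nor the level changes: each number is an electronic reaction energy at B3LYP-D3(BJ)/def2-SVP; lower means more negative or less positive, and a lower member is named only where the two differ by more than 1.0 kcal/mol; a reaction energy is, for both members, the difference between the separate, relaxed molecules of the two sides, left-hand side subtracted from right-hand side; the same structures, those optimised in the gas phase, are used in both media.

For the reaction energy in the gas phase the calculation returns -20.4 kcal/mol for the benzyl member and -23.2 kcal/mol for the trifluoromethyl member, so that the trifluoromethyl member lies 2.8 kcal/mol lower.

In a conductor-like polarizable continuum model of acetonitrile, -18.3 kcal/mol is computed as the reaction energy of the benzyl member, -21.4 kcal/mol as that of the trifluoromethyl member; the trifluoromethyl member's reaction energy is the lower of the two, by 3.1 kcal/mol.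

The difference, the trifluoromethyl member's reaction energy less the benzyl member's, is what a formal exchange would cost or give: the trifluoromethyl member's reaction forwards together with the benzyl member's backwards.

The benzyl member's reaction energy shifts by +2.1 kcal/mol between the gas phase and the conductor-like model of acetonitrile; the trifluoromethyl member's shifts by +1.8 kcal/mol; the difference reads -2.8 kcal/mol in the gas phase and -3.1 kcal/mol in the conductor-like model of acetonitrile and so changes by 0.3 kcal/mol.

From 108 reactions of this class 135 pairs were formed and counted: a pair's difference changes by a median of 0.6 kcal/mol, against 2.5 kcal/mol for a reaction energy alone, both as sizes; in eight pairs out of ten the change is 1.0 kcal/mol or less; for the 63 pairs that can be ranked in the gas phase, the ranking in the conductor-like model of acetonitrile is the same in 50, reversed in none and too close to call in 13; this pair is part of that count.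

If the pair is a new one of this class, the difference in the gas phase serves as the estimate in the conductor-like model of acetonitrile, to within 1.0 kcal/mol eight times out of ten; the lower member stays the lower in 50 of 63 pairs that can be ranked; for a single reaction energy the median shift is 2.5 kcal/mol, two times the difference's 0.6 kcal/mol or more; the counts compare one setting with the other and give no verdict on the continuum model.

Carried over unchanged, this pair's difference would be off by 0.3 kcal/mol, within the 1.0 kcal/mol allowed; the ranking is the same both times: the trifluoromethyl member lies lower in the gas phase and in the conductor-like model of acetonitrile.

How often such an estimate holds was counted on some computed cases of the class; for further cases it may hold less often.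

The gas-phase reaction energies are better taken from ωB97M-V/def2-TZVP, which on the same geometries gives -31.3 kcal/mol for the benzyl member and -35.0 kcal/mol for the trifluoromethyl member.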